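`N#CC[N:4]=[N+:7]=[N-:8].Fc1cc(F)cc([C:9]#[CH:3])c1>>N#CC[n:4]1[n:7][n:8][cH:3][c:9]1-c1cc(F)cc(F)c1`

`N#CC[N:4]=[N+:7]=[N-:8].COC(=O)C[C:9]#[CH:3]>>COC(=O)C[c:9]1[n:4](CC#N)[n:7][n:8][cH:3]1`

Read from left to right, both reactions drawn here are of one class: each is a 1,3-dipolar cycloaddition of an azide to an alkyne.

Both reactions start from the same molecule, cyanomethyl azide, and use the same chain of atoms in it: N4, N7 and N8, where N4 carries the methylene group bearing the cyano group and N8 is the free end. The partner in each case is a terminal alkyne, whose triple bond joins C9, the substituted carbon, to C3, which carries hydrogen. The bond changes are common to the two reactions. Two bonds form, N4-C9 and N8-C3, and no bond breaks as drawn. The five atoms N4, N7, N8, C3 and C9 close into a ring, and C9-C3 and N7-N8 remain as bonds within it.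

The one group that is changed sits directly on C9, a reacting atom. In the 3,5-difluorophenyl member it is a benzene ring attached to C9 through one of its carbons, with a fluorine atom on each of the two meta positions. In the (methoxycarbonyl)methyl member it is a methylene group linking C9 to a methyl ester group. Each product is a triazole in which the changed group on C9 stands next to the cyanomethyl group on N4, and C3, bonded to N8, bears the ring's one hydrogen.

No lower barrier is named where the two lie within 1.0 kcal/mol; every barrier below is an electronic energy in the gas phase; for either member a barrier is the height above the separated molecules; both levels use one set of geometries, optimised at B3LYP-D3(BJ)/def2-SVP.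

The 3,5-difluorophenyl member's barrier stands at 20.6 kcal/mol and the (methoxycarbonyl)methyl member's at 18.6 kcal/mol at M06-2X/def2-TZVP: the (methoxycarbonyl)methyl member has the lower barrier, by 2.0 kcal/mol.

At ωB97M-V/def2-TZVP one finds a barrier of 17.7 kcal/mol for the 3,5-difluorophenyl member and of 15.7 kcal/mol for the (methoxycarbonyl)methyl member: the (methoxycarbonyl)methyl member has the lower barrier, by 2.0 kcal/mol.

The change from M06-2X/def2-TZVP to ωB97M-V/def2-TZVP moves the 3,5-difluorophenyl member's barrier by -2.9 kcal/mol and the (methoxycarbonyl)methyl member's by -2.9 kcal/mol; the gap, the (methoxycarbonyl)methyl member's barrier less the 3,5-difluorophenyl member's, stays at -2.0 kcal/mol: unchanged to the tenth.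

Among 697 counted pairs that 504 reactions of the class form, 2.6 kcal/mol is the median size of a barrier's move and 0.1 kcal/mol that of a gap's; eight of ten gaps move by 0.3 kcal/mol or less; of the 364 pairs whose gap is called at M06-2X/def2-TZVP, the order at ωB97M-V/def2-TZVP is the same in 344, the reverse in none and too close to call in 20; this pair is among those counted.

Where a further pair of the class comes in, the gap at ωB97M-V/def2-TZVP is estimated as the gap at M06-2X/def2-TZVP, plus or minus 0.3 kcal/mol in eight cases of ten; against a gap's 0.1 kcal/mol, a barrier's own median move is 2.6 kcal/mol: twice as much or more; these numbers leave aside how near either level comes to the truth.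

For this pair the gap's move is 0.0 kcal/mol: within the 0.3 kcal/mol that covers eight cases of ten; and the order stands: the lower barrier is the (methoxycarbonyl)methyl member's at M06-2X/def2-TZVP and at ωB97M-V/def2-TZVP.

How often such an estimate holds was counted on some computed cases of the class; for further cases it may hold less often.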